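`Fc1ccc(/[CH:8]=[CH:9]/[CH2:6][B:1](Cl)Cl)cc1`

In the reactant, a para-fluorophenyl ring sits on the alkene carbon C8, and the other alkene carbon, C9, carries the methylene carbon C6, which bears B1, a boron atom with two chlorine atoms: `Fc1ccc(/[CH:8]=[CH:9]/[CH2:6][B:1](Cl)Cl)cc1>>Fc1ccc([C@@H:8]([CH:9]=[CH2:6])[B:1](Cl)Cl)cc1`.

As drawn, from left to right, this step is a 1,3-borotropic shift of an allylboron compound.

The reactant is an open chain that runs from the ring through C8, C9 and C6 to B1, and its double bond between C8 and C9 is drawn trans, with the ring and C6 on opposite sides. The product is an isomer of the reactant, with a terminal vinyl group made up of C9 and C6. On the product side the bond B1-C8 is new, and the bond B1-C6 is gone. C6-C9 rises to a double bond, and C9-C8 drops to a single bond. Boron therefore passes from C6 to C8, the third carbon of the chain counted from C6. The boron-bound carbon of the reactant, C6, carries two hydrogens and C9. The boron-bound carbon of the product, C8, carries one hydrogen, C9 and the ring, and it is drawn as a stereocentre of defined configuration.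

By reaction energy is meant the difference between the reactant and the product, each at its lowest located minimum; the energies are electronic, in the gas phase; the geometries come from B3LYP-D3(BJ)/def2-SVP and stay the same at both levels. This step's reaction energy reads 8.5 kcal/mol at B3LYP/def2-SVP and 6.1 kcal/mol at B3LYP-D3(BJ)/def2-SVP: the reaction energy shifts by -2.4 kcal/mol. For this class (211 counted steps), the median shift is -1.9 kcal/mol and eight of ten fall between -2.9 kcal/mol and -0.8 kcal/mol; this step, one of those counted, lies inside that span. For a further step in this class, the class's rule gives its reaction energy at B3LYP-D3(BJ)/def2-SVP as the one at B3LYP/def2-SVP less 1.9 kcal/mol, usually to within 1.1 kcal/mol, that span's farthest reach from its median; what the margin covers is the shift's spread among the counted steps, not the error of either level. On this step: 8.5 kcal/mol less 1.9 kcal/mol gives 6.6 kcal/mol; the value computed at B3LYP-D3(BJ)/def2-SVP is 6.1 kcal/mol; 0.5 kcal/mol apart, inside the margin.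

How often such an estimate holds was counted on some computed cases of the class; for further cases it may hold less often.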